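The forecaster's opening thought went to the two ends that must meet in this drawn reaction: `COC(=O)[C:2]#[N+:7][S-:8].COC(=O)[C:4](SC)=[CH2:5]>>COC(=O)[C:2]1=[N:7][S:8][CH2:5][C@:4]1(SC)C(=O)OC`. As drawn, from left to right, this step is a 1,3-dipolar cycloaddition of a nitrile sulfide to an alkene. Partner A is `COC(=O)[C:2]#[N+:7][S-:8]`, which bears C2, N7 and S8, and partner B is `[CH2:5]=[C:4](SC)C(=O)OC`, which bears C4 and C5.

As drawn, C2 carries an ester group and is joined to N7 by a triple bond, and N7 is joined to S8. C2-N7 appears as a double bond in the product. C4 carries an ester group and a methylthio group, and C5 is a methylene end. C2-C4 and S8-C5 are the two bonds that form, and C4-C5 drops to a single bond. The product as drawn holds a five-membered ring.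

The forecaster pictured S8 as a soft, nucleophilic end that would reach for C5. It reasoned that C5 would be electron-poor by conjugation with the ester group, and that C2 would bond to C4 as the electrophilic end. The forecaster argued that a sulfur-carbon bond would be long even when complete, and it expected S8-C5 to stand at the greater distance of the two at the transition state. The forecaster reasoned that approach to C4 would be costly, since C4 would become quaternary. The forecaster thought the electronic match would be good: the ester group on C2 should lower the acceptor orbital of the dipole, and the methylthio group should raise the donor orbital of the alkene. Against that match it expected the cost at C4 and the loss of conjugation in the dipole to weigh. A barrier above the complex of the two partners was expected from that balance. The forecaster reasoned that two pi bonds would become two sigma bonds and that a ring would close, so the step should be strongly exothermic. It concluded that the transition state should be early, with both forming bonds still long.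

What shape does the path take in the calculation? The path has a single stage, and its saddle point carries a single imaginary frequency of 386i cm-1.

How long are the two contacts there? In the finished ring the optimised structure has C2-C4 measuring 1.52 Å at the product end of the path. The saddle point has C2-C4 measuring 2.29 Å at the transition state. The forecast of 2.32 Å for C2-C4 is 0.03 Å longer than the calculated value and counts as a hit. The sulfur-carbon bond of the finished ring comes with S8-C5 measuring 1.85 Å at the product end of the path. At the saddle point stands S8-C5 measuring 2.51 Å at the transition state. On the sulfur-carbon distance, the forecast of 2.42 Å for S8-C5 is 0.09 Å shorter than the calculated value and counts as a hit.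

How far have the bonds come at this point? The bond orders are of Wiberg's kind, in the IAO basis and the charges are IAO charges, at B3LYP-D3(BJ)/def2-SVP. The saddle point has C2-C4 with a bond order of 0.26 at the transition state and S8-C5 with a bond order of 0.38. The multiple bonds of the two partners show C2-N7 with a bond order of 2.16 and C4-C5 with a bond order of 1.48. C2-C4 has made 27% of its change in bond order, and S8-C5 has made 40% of its change in bond order. On average the two forming bonds stand at 33% of their change in bond order. The motion across the saddle point has its own measure: C2-C4 makes up 70% of the stretching of the two forming bonds in the imaginary mode, and S8-C5 makes up 30% of the stretching of the two forming bonds in the imaginary mode. On the place of the saddle point along the path, the blind forecast that the transition state would be early holds: the transition state is early.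

The frontier orbitals come next. Partner A has the HOMO of partner A at -6.5 eV at B3LYP-D3(BJ)/def2-SVP and the LUMO of partner A at -2.4 eV at B3LYP-D3(BJ)/def2-SVP. Partner B has the HOMO of partner B at -6.1 eV at B3LYP-D3(BJ)/def2-SVP and the LUMO of partner B at -1.3 eV at B3LYP-D3(BJ)/def2-SVP. The gap from the HOMO of partner A to the LUMO of partner B at B3LYP-D3(BJ)/def2-SVP, 5.2 eV, is larger than the gap from the HOMO of partner B to the LUMO of partner A at B3LYP-D3(BJ)/def2-SVP, 3.7 eV.

Now the energies. Unless something else is named, an energy here is an electronic energy at B3LYP-D3(BJ)/def2-TZVP on geometries from B3LYP-D3(BJ)/def2-SVP in the gas phase, and a barrier is counted from the complex of the two partners. Bringing partner A to its shape at the saddle point takes an electronic distortion energy of partner A of 19.4 kcal/mol at B3LYP-D3(BJ)/def2-SVP in the gas phase. Partner B needs an electronic distortion energy of partner B of 8.3 kcal/mol at B3LYP-D3(BJ)/def2-SVP in the gas phase. Against these stands an electronic interaction energy of -26.7 kcal/mol between the two distorted partners at the transition state at B3LYP-D3(BJ)/def2-SVP in the gas phase. Over the whole step the calculation returns a reaction energy in electronic energy between the minima at the two ends of the path at B3LYP-D3(BJ)/def2-TZVP//B3LYP-D3(BJ)/def2-SVP in the gas phase that comes to -31.2 kcal/mol. And how high is the climb? It comes out as a barrier in electronic energy above the complex of the two partners at B3LYP-D3(BJ)/def2-TZVP//B3LYP-D3(BJ)/def2-SVP in the gas phase that comes to 15.6 kcal/mol. The blind forecast of 13.0 kcal/mol for the barrier in electronic energy above the complex of the two partners at B3LYP-D3(BJ)/def2-TZVP//B3LYP-D3(BJ)/def2-SVP in the gas phase lies 2.6 kcal/mol under the calculated value. This step's reaction energy is better taken from ωB97M-V/def2-TZVP, which on the same geometries gives -44.2 kcal/mol.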